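How high is the barrier of this step, and what exactly does that number count?

Start with the groups on the reacting atoms in the drawn reaction, `c1ccc([N+:6](=[CH2:7])[O-:1])cc1.CC(C)[C:5]#[CH:9]>>CC(C)[C:5]1=[CH:9][CH2:7][N:6](c2ccccc2)[O:1]1`. N6 carries a phenyl group and O1, and C7 on its other side is a methylene end. In the partner, C5 bears an isopropyl group, and C9 is the terminal alkyne carbon with its one hydrogen. Two bonds form, C7-C9 and O1-C5, and a ring of five atoms closes. C7-N6 drops to a single bond, and C9-C5 is left as a double bond.

As drawn, from left to right, this step is a 1,3-dipolar cycloaddition of a nitrone to an alkyne.

The forecaster reasoned that the isopropyl group offers no conjugation to lower the alkyne orbitals, so the frontier-orbital match should be modest. It thought that bending the linear triple bond would cost energy. It argued that the phenyl group on N6 should stabilise the dipole and cost a little reactivity. The forecaster judged that the unencumbered terminal carbon C9 should help. The forecaster concluded with one figure for the barrier above the separated molecules. For the reaction energy, the forecaster reasoned that trading pi bonding for two sigma bonds should release energy, and it thought that the weak nitrogen-oxygen single bond and the closing ring should trim the gain.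

Before any number, fix what is being counted: here the level is ωB97M-V/def2-TZVP//B3LYP-D3(BJ)/def2-SVP in the gas phase, energies are told in electronic energy and a barrier is measured from the separated molecules, save where something else is named. For this step the calculation gives a 10.5 kcal/mol barrier at ωB97M-V/def2-TZVP//B3LYP-D3(BJ)/def2-SVP in the gas phase, in electronic energy, above the separated molecules. The blind forecast of 15.0 kcal/mol for the barrier in electronic energy above the separated molecules at ωB97M-V/def2-TZVP//B3LYP-D3(BJ)/def2-SVP in the gas phase proved 4.5 kcal/mol too high.

Now the starting point. The two partners also form a complex at the reactant end of the path, and that minimum offers a second start. Started there, the step has a 16.8 kcal/mol barrier at ωB97M-V/def2-TZVP//B3LYP-D3(BJ)/def2-SVP in the gas phase, in electronic energy, above the complex of the two partners. The two zeros can also be set apart at the level of the geometries. Counted from the complex of the two partners the barrier in electronic energy at B3LYP-D3(BJ)/def2-SVP in the gas phase is 8.4 kcal/mol higher than counted from the separated molecules. One caution: in a basis of this size each partner borrows the other's basis functions once the two are close, which lowers the complex and the transition state by a few kcal/mol against the separated molecules (basis-set superposition).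

Next, keep the structures and change the level. In the calculation, one set of structures, the saddle point and the minima on both sides as optimised at B3LYP-D3(BJ)/def2-SVP, gives a barrier in electronic energy above the separated molecules in the gas phase of 4.7 kcal/mol at B3LYP-D3(BJ)/def2-SVP, 4.3 kcal/mol at B3LYP-D3(BJ)/6-31G(d), 7.6 kcal/mol at M06-2X/6-31G(d), 8.1 kcal/mol at ωB97X-D/def2-SVP and 10.5 kcal/mol at ωB97M-V/def2-TZVP. Take each change in turn, beginning with the same functional in another basis: going from B3LYP-D3(BJ)/def2-SVP to B3LYP-D3(BJ)/6-31G(d)//B3LYP-D3(BJ)/def2-SVP, in electronic energy in the gas phase, moves the barrier, counted from the separated molecules, by 0.4 kcal/mol: the two values count as about the same. Two other functionals come next: going from B3LYP-D3(BJ)/def2-SVP to M06-2X/6-31G(d)//B3LYP-D3(BJ)/def2-SVP, in electronic energy in the gas phase, raises the barrier, counted from the separated molecules, by 2.9 kcal/mol; going from B3LYP-D3(BJ)/def2-SVP to ωB97X-D/def2-SVP//B3LYP-D3(BJ)/def2-SVP, in electronic energy in the gas phase, raises the barrier, counted from the separated molecules, by 3.4 kcal/mol.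

The medium is the last thing to vary. Toluene comes first: at B3LYP-D3(BJ)/def2-SVP, in electronic energy, a conductor-like polarizable continuum model of toluene in place of the gas phase raises the barrier, counted from the separated molecules, by 1.7 kcal/mol; at B3LYP-D3(BJ)/def2-SVP, in electronic energy, the SMD (solvation model based on density) continuum model of toluene in place of the gas phase raises the barrier, counted from the separated molecules, by 1.7 kcal/mol. Acetonitrile comes next: at B3LYP-D3(BJ)/def2-SVP, in electronic energy, a conductor-like polarizable continuum model of acetonitrile in place of the gas phase raises the barrier, counted from the separated molecules, by 3.1 kcal/mol; at B3LYP-D3(BJ)/def2-SVP, in electronic energy, the SMD (solvation model based on density) continuum model of acetonitrile in place of the gas phase raises the barrier, counted from the separated molecules, by 2.5 kcal/mol.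

Where does the step lead? The path ends with a reaction energy of -48.9 kcal/mol at ωB97M-V/def2-TZVP//B3LYP-D3(BJ)/def2-SVP in the gas phase, in electronic energy, between the minima at the two ends of the path. The same two ends give a reaction energy of -48.3 kcal/mol at B3LYP-D3(BJ)/def2-SVP in the gas phase, in electronic energy, between the minima at the two ends of the path. The separated molecules give a reaction energy of -55.2 kcal/mol at ωB97M-V/def2-TZVP//B3LYP-D3(BJ)/def2-SVP in the gas phase, in electronic energy, between the separate, relaxed molecules of the two sides. The blind forecast of -36.0 kcal/mol for the reaction energy in electronic energy between the separate, relaxed molecules of the two sides at ωB97M-V/def2-TZVP//B3LYP-D3(BJ)/def2-SVP in the gas phase proved 19.2 kcal/mol too high.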